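Which bonds have to be made and broken in `COc1ccc([C:7]#[N+:1][S-:9])cc1.[CH:8]#[CH:4]>>COc1ccc(-[c:7]2[n:1][s:9][cH:4][cH:8]2)cc1`? Two new bonds have to form, C7-C8 and S9-C4, and no bond breaks. C7-N1 and C8-C4 remain as connections between the same atoms. Each is drawn as a triple bond on the left of the arrow and as a ring bond on the right.

What do the two reactants bring to these bonds? One reactant, `COc1ccc([C:7]#[N+:1][S-:9])cc1`, holds a chain of three atoms, C7, N1 and S9. Its formal positive charge stands on N1 and its formal negative charge on S9. C7 carries a six-membered carbon ring, and the para position of that ring carries a methoxy group. The other reactant, `[CH:8]#[CH:4]`, is acetylene: two carbons, C8 and C4, joined by a triple bond, each with one hydrogen.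

Which atoms end up joined? C7 and S9 are the two ends of the chain, and each of them gains a carbon of acetylene as a new neighbour: C7 takes C8, and S9 takes C4. The two carbons of acetylene are alike as drawn, so the labels C8 and C4 mark no difference between them.

What does the product look like? In `COc1ccc(-[c:7]2[cH:8][cH:4][s:9][n:1]2)cc1` a five-membered ring runs through C7, N1, S9, C4 and C8, and back to C7. The formal charges of the chain are gone. The six-membered carbon ring stays on C7, with N1 and C8 as the neighbours of C7 in the new ring. Sulfur lies between N1 and C4, and the two hydrogens of acetylene stay on C4 and C8. As drawn, no bond of the six-membered carbon ring or of the methoxy group changes.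

How high is the barrier on the way to this ring?

Energies are electronic, at B3LYP-D3(BJ)/def2-SVP; the barrier is counted from the complex of the two partners; each number in a solvent rests on single points at the gas-phase geometries and is set against the gas phase; 0.5 kcal/mol or less counts as about the same. For this step the calculation finds a barrier of 13.1 kcal/mol in the gas phase.

In the conductor-like model acetonitrile raises the barrier by 0.5 kcal/mol and toluene raises it by 0.2 kcal/mol: both count as about the same as in the gas phase. In SMD acetonitrile raises the barrier by 0.1 kcal/mol and toluene raises it by 0.3 kcal/mol: both count as about the same as in the gas phase. Which of the two continuum models is used, the conductor-like one or SMD, moves the barrier by no more than 0.5 kcal/mol for either solvent.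

The charges are IAO charges. The labelled atoms are, as drawn, C7, N1 and S9 of the chain and C8 and C4 of acetylene: C7-C8 and S9-C4 form between them, and the drawn triple bonds C7-N1 and C8-C4 give way to ring bonds. The labelled atoms bear about as much charge, whatever its sign, at the transition state as at the reactant end of the path. In every 100 steps computed alike whose labelled atoms bear about as much charge, signs aside, at the transition state, acetonitrile in the conductor-like model lowers the barrier in 51, raises it in 16 and leaves it about the same in 33: this step belongs to the 33 with about the same barrier; in SMD acetonitrile leaves this step's barrier about the same.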